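Start at the nitro end of `c1(ccccc1)/C=[CH:1]/[C:5]([NH:4][c:3]1sc2cc([N+](=O)[O-])ccc2n1)=[O:6]`, molecule A. The nitro group sits on the benzene ring of a benzothiazole, and the thiazole carbon C3, bonded to both ring nitrogen and sulfur, carries N4. N4 holds H4 and the carbonyl carbon C5, which bears O6 and runs on through C1 into an alkene ending in a phenyl ring. Geometries and energies were computed with OrbMol v2, which is a neural network potential. Now `n1c(O)cc(nc1-c1cc[c:10]([NH:12][C:7]([C:8](F)(F)Cl)=[O:11])cn1)C(F)(F)F`, molecule B, read from its pyrimidine end: that ring bears a hydroxy group and a trifluoromethyl group and joins a pyridine ring, whose C10 carries N12. N12 holds H12 and the carbonyl carbon C7, which bears O11 and ends in C8, with its fluorines and chlorine. Each shows a rotation around the carbon-nitrogen bond in an N-aryl amide. Alike at the moving part: an amide nitrogen with a hydrogen, a ring carbon and a carbonyl carbon. Different: a thiazole carbon and an alkene carbon flank the axis in the first case, a pyridine carbon and a halogen-bearing carbon in the second.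

Take the first one. The side of O6 of molecule A is held by C3 in the starting form and by H4 in the final form. C5-N4 of molecule A goes from 1.38 Å in the starting form to 1.46 Å at the top of the barrier and to 1.40 Å in the final form. C5-C1 of molecule A turns as well on the way. Gas-phase electronic energy is meant, measured from the starting minimum. The climb runs over a 13.2 kcal/mol barrier for molecule A. A single starting conformer stands behind each barrier. The end of molecule A lies 5.9 kcal/mol above the start. OrbMol v2 imitates ωB97M-V/def2-TZVPD.

On to the second. The side of O11 of molecule B is held by C10 in the starting form and by H12 in the final form. C7-N12 of molecule B is 1.35 Å in the starting form, 1.43 Å at the top of the barrier and 1.36 Å in the final form. The group joined through N12-C10 of molecule B turns as well. A turn about C7-C8 of molecule B comes with the motion. The route passes through a saddle point 18.3 kcal/mol above the start for molecule B. A single way over the top was located per molecule, and more may exist. Counted from the start, the final form of molecule B is 6.7 kcal/mol higher. From molecule A to molecule B the barrier goes up by 5.1 kcal/mol. Look back at the drawings: thiazole against pyridine on the nitrogen, alkene against halogen-bearing carbon on the carbonyl. These are different molecules, so a gap in barrier need not come from the axis alone.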